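Notes to self on the ring closure of `[CH2:9]=[C:4](C)[C:7](C)=[C:5](O)O` to `CC1=C(C)C(O)(O)C1`. The forecaster could see the two drawn structures, the list of bonds that change, and the level and medium that were asked about. It saw nothing of the calculation itself.

What the drawing says: the four carbons C9, C4, C7 and C5 make a chain with alternating double bonds. C9 is a methylene end, C4 and C7 each carry a methyl group, and C5 carries two hydroxyl groups. In the product C5-C9 forms, so a four-membered ring closes. C5-C7 drops to a single bond, C7-C4 rises to a double bond, and C4-C9 drops to a single bond. The reacting atoms at the saddle point form a ring of four atoms.

Now the forecast. The forecaster reasoned that closing an open diene to a small ring should cost energy overall, since trading one pi bond for one sigma bond would not pay for the ring and for the lost conjugation. It reasoned that the two hydroxyl groups on C5 would feed into the diene in the reactant, and that this support would be gone once C5 is saturated. The forecaster concluded that the closure should be more costly than for a plain hydrocarbon diene. The forecaster inferred that the transition state would look like the ring and would come late on the path. The barrier was expected to lie somewhat above that of a plain diene closure. For the new bond the forecaster pictured two termini that approach while twisting, and it expected a contact still longer than a single bond.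

Then the calculation. For the geometry it gives C5-C9 at 2.21 Å at the transition state, and the ring ends up with C5-C9 at 1.58 Å at the product end of the path. A note on definitions: charges are IAO charges and bond orders are Wiberg bond orders in the IAO basis, at B3LYP-D3(BJ)/def2-SVP. The calculation gives a bond order of 0.47 for C5-C9 at the transition state, and C5-C9 stands at 47% of its change in bond order. Around the rest of the ring it finds a bond order of 1.18 for C5-C7, a bond order of 1.53 for C7-C4 and a bond order of 1.31 for C4-C9. The termini carry a charge of 0.42 e on C5 and a charge of -0.40 e on C9. As for the course of the path, the path has a single stage.

Energies next, with the convention: energies are given in electronic energy at ωB97M-V/def2-TZVP//B3LYP-D3(BJ)/def2-SVP in the gas phase, unless something else is named, and a barrier is counted from the minimum at the reactant end of the path. The calculation gives a reaction energy of 6.6 kcal/mol in electronic energy between the minima at the two ends of the path at ωB97M-V/def2-TZVP//B3LYP-D3(BJ)/def2-SVP in the gas phase. For the climb, on this one geometry the barrier in electronic energy above the minimum at the reactant end of the path in the gas phase comes to 42.8 kcal/mol at B3LYP-D3(BJ)/def2-SVP, 45.1 kcal/mol at M06-2X/def2-TZVP and 43.2 kcal/mol at ωB97M-V/def2-TZVP.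

Verdicts, item by item. On the barrier: the blind forecast of 43.0 kcal/mol for the barrier in electronic energy above the minimum at the reactant end of the path at ωB97M-V/def2-TZVP//B3LYP-D3(BJ)/def2-SVP in the gas phase came out 0.2 kcal/mol too low, which counts as a hit. On the length of the new bond: the blind forecast of 2.13 Å for C5-C9 at the transition state came out 0.08 Å too short, which counts as a hit. On the position of the saddle point: the blind forecast that the transition state would be late does not hold: this is a central transition state.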